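`COC(OC)[N+:6]([B-:7](Cl)(Cl)[CH2:4][CH:2]=[CH2:1])=[CH2:9]`

The single change between the two structures lies on N6: it carries a dimethoxymethyl group in `[CH2:1]=[CH:2][CH2:4][B-:7](Cl)(Cl)[N+:6](=[CH2:9])C(OC)OC` and a tert-butyl group in `[CH2:1]=[CH:2][CH2:4][B-:7](Cl)(Cl)[N+:6](=[CH2:9])C(C)(C)C`. Everything else is identical. In both, N6 is doubly bonded to the methylene carbon C9 and singly bonded to B7, and B7 holds two chlorine atoms and an allyl chain through C4, with the formal charges positive at N6 and negative at B7. The step of the dimethoxymethyl member is drawn as `COC(OC)[N+:6]([B-:7](Cl)(Cl)[CH2:4][CH:2]=[CH2:1])=[CH2:9]>>COC(OC)[N:6]([B:7](Cl)Cl)[CH2:9][CH2:1][CH:2]=[CH2:4]`, and the tert-butyl member undergoes the same bond changes. C1-C9 forms and C4-B7 breaks; C2-C4 rises to a double bond, while C1-C2 and N6-C9 each drop to a single bond. The reacting atoms form a ring of six atoms at the transition state: C1, C2, C4, B7, N6 and C9. The varied group is attached to that ring at N6. N6 stays bonded to C9 and B7 throughout, and each of these neighbours takes part in a bond that forms or breaks: C9 in C1-C9, B7 in C4-B7.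

What does exchanging one group for the other do to the barrier? What happens at B7 and at C9 in the transition state? How evenly do the bonds change, and where does each step end? Here the level is ωB97M-V/def2-TZVP//B3LYP-D3(BJ)/def2-SVP in the gas phase, energies are told in electronic energy and a barrier is measured from the reactant at its lowest located minimum, save where something else is named. In the calculation, going from the tert-butyl member to the dimethoxymethyl member lowers the barrier in electronic energy above the reactant at its lowest located minimum at ωB97M-V/def2-TZVP//B3LYP-D3(BJ)/def2-SVP in the gas phase by 4.6 kcal/mol, from 10.5 kcal/mol to 5.9 kcal/mol.

The transition states come next. By bond order is meant the Wiberg bond order in the IAO basis, at B3LYP-D3(BJ)/def2-SVP. B7 is a neighbour of N6, and its bond to the allyl chain is the one that has to break. How long is C4-B7 at each saddle point? In the optimised structures, C4-B7 at the transition state of the dimethoxymethyl member, 1.74 Å, is shorter than that bond at the transition state of the tert-butyl member, 1.80 Å. On the other side of N6 stands C9, which takes up the new bond from C1. How long is that distance? The computed geometries have C1-C9 at the transition state of the dimethoxymethyl member, 2.09 Å, is longer than that bond at the transition state of the tert-butyl member, 1.99 Å. How far has each member come along its bond changes? At these two saddle points, the mean share of their change in bond order that the two forming and breaking bonds have made at the transition state of the tert-butyl member, 38%, is larger than that at the transition state of the dimethoxymethyl member, 30%. The transition state is early in both members. Within each member, which of the two bonds has come further? At the transition state of the tert-butyl member, C4-B7 is less advanced than C1-C9, and at the transition state of the dimethoxymethyl member, C4-B7 is less advanced than C1-C9. How evenly do the two change? The calculation finds a synchronicity of 0.71 at the transition state of the tert-butyl member and a synchronicity of 0.66 at the transition state of the dimethoxymethyl member.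

Each product has a chain of C9, C1, C2 and C4 on N6, with the double bond now at its end, and B7 bears two chlorine atoms and no allyl chain. For the complete step, the reaction energy in electronic energy between the reactant and the product, each at its lowest located minimum at ωB97M-V/def2-TZVP//B3LYP-D3(BJ)/def2-SVP in the gas phase for the dimethoxymethyl member, -22.3 kcal/mol, is lower than that for the tert-butyl member, -17.4 kcal/mol. Does the barrier go along with the C1-C9 distance at the transition state? In this pair the lower barrier in electronic energy above the reactant at its lowest located minimum at ωB97M-V/def2-TZVP//B3LYP-D3(BJ)/def2-SVP in the gas phase goes with the longer C1-C9 distance at the transition state.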